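On the reacting atoms of `C/[C:4](O)=[CH:9]\[O:7][C:5](N)=O>>C[C@@:4](O)([C:5](N)=O)[CH:9]=[O:7]`, the reactant carries a methyl group and a hydroxyl group at C4, one hydrogen at C9, and an amino group and a carbonyl oxygen at C5. This step is classed by the bonds that change in it: a carbon-carbon bond forms, a carbon-oxygen bond breaks, a carbon-oxygen single bond becomes a double bond and a carbon-carbon double bond becomes a single bond; the other members are steps that start from one molecule, taken from a public data set and computed anew, that share this pattern. In the steps of one class the same bonds change and the same ones share an atom; the members have at most 10 non-hydrogen atoms. The reactant is an enol carbamate: O7 links C9 to the carbonyl carbon C5, so the carbamoyl group stands on oxygen, and C4 and C9 are the two ends of the carbon-carbon double bond. Between the two structures the carbamoyl group passes from O7 to C4. C5-C4 forms and C5-O7 breaks, while C9-O7 rises to a double bond and C4-C9 drops to a single bond. At the saddle point the reacting atoms C4, C5, O7 and C9 form a ring of four atoms. New in the product are the bond from C4 to the amide carbon C5 and the aldehyde group at C9, which bears one hydrogen and the doubly bonded O7. C4 now bears four different groups, methyl, hydroxyl, the primary amide and the aldehyde, and is a stereocentre, drawn as one enantiomer. Electronic energies in the gas phase, barriers from the minimum at the reactant end of the path; both levels on geometries from B3LYP-D3(BJ)/def2-SVP. At M06-2X/def2-TZVP this step's barrier is 66.6 kcal/mol, at ωB97M-V/def2-TZVP 64.8 kcal/mol: a move by -1.8 kcal/mol. Among the 82 steps of its class computed alike the median move is -3.0 kcal/mol; between -3.8 kcal/mol and -1.1 kcal/mol lie eight of ten: this step lies inside that span. Take the barrier at M06-2X/def2-TZVP of a next step computed alike and add the median of its class; the barrier at ωB97M-V/def2-TZVP should lie within 1.9 kcal/mol of that: of the steps counted, eight of ten or more bear that out. This step's own two misses: 1.8 kcal/mol with nothing added, 1.2 kcal/mol with the median added (63.6 kcal/mol against 64.8 kcal/mol); the second is within the allowance. This step belongs to the 82 steps counted.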